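The question: what barrier, which lengths of the forming bonds and what kind of transition state belong to the step drawn here?

The forecaster thought of the double bond of the brominated quinone as strongly electron-poor because of its two conjugated carbonyl groups. As drawn, from left to right, this step is a Diels-Alder reaction. Partner A is `[CH2:2]=[CH:6][C:5](=[CH2:4])C(F)(F)F`, which bears C2, C4, C5 and C6, and partner B is `O=C1C=CC(=O)[C:9](Br)=[CH:7]1`, which bears C7 and C9.

On partner A the trifluoromethyl group stands on C5, an inner carbon, and C2 and C4 are the termini. On partner B, C7 carries hydrogen and C9 carries bromine, and each of them has a carbonyl group as a neighbour. Two bonds form, C2-C7 and C4-C9, so a new six-membered ring closes onto the quinone ring. C6-C5 rises to a double bond, while C2-C6, C5-C4 and C7-C9 each drop to a single bond.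

The forecaster reasoned that partner A would donate electrons to partner B. It reasoned that the trifluoromethyl group would withdraw electron density from partner A and weaken this donation. The forecaster thought that the bromine on C9 should also reduce the electron poverty of partner B a little through its lone pairs, which is probably mistaken, since on balance bromine withdraws electron density from a quinone. The forecaster expected a barrier above that of plain butadiene with a quinone. The forecaster pictured C7 and C2 as unsubstituted carbons and expected C2-C7 to be well advanced at the transition state. It expected C4-C9 to be distinctly longer because C9 would be the more substituted carbon and C4 would be flanked by the trifluoromethyl-bearing carbon. The forecaster judged the reaction to be clearly exothermic and the forming bonds to be still long, and it concluded that the transition state would lie central.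

Now the calculation. The reacting atoms form a ring of six atoms at the exo transition state. The path runs in one stage, through a saddle point with a single imaginary frequency of 447i cm-1. The optimised structure has C2-C7 at 2.17 Å at the transition state. The forecast of 2.20 Å for C2-C7 was 0.03 Å too long, which counts as a hit. The other forming bond appears as C4-C9 at 2.34 Å. The forecast of 2.45 Å for C4-C9 was 0.11 Å too long, which counts as a hit. For comparison, the computed path gives C2-C7 at 1.55 Å at the product end of the path and C4-C9 at 1.52 Å. In the motion across the saddle point, of the stretching of the two forming bonds in the imaginary mode, C2-C7 makes up 51%, and of the stretching of the two forming bonds in the imaginary mode, C4-C9 makes up 49%.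

How high is the climb to this structure? For the energies, unless something else is named, an energy here is an electronic energy at ωB97M-V/def2-TZVP on geometries from B3LYP-D3(BJ)/def2-SVP in the gas phase, and a barrier is counted from the separated molecules. Keeping the structures of the saddle point and of the minima on both sides as B3LYP-D3(BJ)/def2-SVP gave them, the barrier in electronic energy above the separated molecules in the gas phase is 10.5 kcal/mol at B3LYP-D3(BJ)/def2-SVP, 23.2 kcal/mol at B3LYP/6-31G(d), 14.4 kcal/mol at B3LYP-D3(BJ)/def2-TZVP, 15.1 kcal/mol at ωB97X-D/def2-SVP and 16.9 kcal/mol at ωB97M-V/def2-TZVP. The blind forecast of 17.0 kcal/mol for the barrier in electronic energy above the separated molecules at ωB97M-V/def2-TZVP//B3LYP-D3(BJ)/def2-SVP in the gas phase was 0.1 kcal/mol too high, which counts as a hit. Over the whole step the calculation arrives at a reaction energy of -48.7 kcal/mol in electronic energy between the separate, relaxed molecules of the two sides at ωB97M-V/def2-TZVP//B3LYP-D3(BJ)/def2-SVP in the gas phase.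

What do the separated partners bring to the encounter? The frontier orbitals give a first answer. The calculation places the HOMO of partner A at -7.2 eV at B3LYP-D3(BJ)/def2-SVP and the LUMO of partner B at -3.9 eV at B3LYP-D3(BJ)/def2-SVP. Paired the other way, the orbitals are the HOMO of partner B at -7.7 eV at B3LYP-D3(BJ)/def2-SVP and the LUMO of partner A at -1.5 eV at B3LYP-D3(BJ)/def2-SVP. The gap from the HOMO of partner B to the LUMO of partner A at B3LYP-D3(BJ)/def2-SVP, 6.2 eV, is larger than the gap from the HOMO of partner A to the LUMO of partner B at B3LYP-D3(BJ)/def2-SVP, 3.3 eV.

Reaching the shape of the saddle point has a price, and the electronic distortion energy of partner A at B3LYP-D3(BJ)/def2-SVP in the gas phase, 20.5 kcal/mol, is larger than that of partner B, 11.8 kcal/mol. Against this stands an electronic interaction energy of -21.8 kcal/mol between the two distorted partners at the transition state at B3LYP-D3(BJ)/def2-SVP in the gas phase.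

The remaining questions concern electrons and bonds at the saddle point. For these, by bond order is meant the Wiberg bond order in the IAO basis, by charge the IAO charge, at B3LYP-D3(BJ)/def2-SVP. Turning to charge, partner A has given up 0.14 e of charge at the transition state, and partner B has taken up 0.14 e of charge at the transition state. The two forming bonds carry a bond order of 0.39 for C2-C7 at the transition state and a bond order of 0.31 for C4-C9. The frame of partner A shows a bond order of 1.35 for C6-C5, a bond order of 1.47 for C2-C6 and a bond order of 1.48 for C5-C4. Partner B has a bond order of 1.39 for C7-C9. C2-C7 has covered 41% of the way to its product bond order, and C4-C9 has covered 30% of the way to its product bond order. The two forming bonds have made 36% of their change in bond order on average, with a synchronicity of 0.85 at the transition state. As to the character of the saddle point, the blind forecast that the transition state would be central does not hold: this is an early transition state.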